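`n1(c2c(c(C(=O)N[C@@H](c3ncccc3)C)n1)[CH2:2][N:3]([C:6](=[O:4])[CH2:5][CH2:1]C(=O)N)[CH2:7]/C2=C\c1ccc(F)cc1)-c1ccc(cc1Cl)Cl`

The ring methylene groups C2 and C7 flank the amide nitrogen N3, and the carbonyl carbon C6 on that nitrogen bears O4 and the open chain C5-C1, which ends in a primary amide. C2 is bonded to a carbon of the fused pyrazole. C7 is bonded to the ring carbon of an exocyclic alkene that carries a fluorophenyl group. Farther out, the pyrazole holds a dichlorophenyl group on nitrogen and a secondary carboxamide leading to an ethyl group with a pyridine ring; these lie away from the amide at N3. The whole structure is `n1(c2c(c(C(=O)N[C@@H](c3ncccc3)C)n1)[CH2:2][N:3]([C:6](=[O:4])[CH2:5][CH2:1]C(=O)N)[CH2:7]/C2=C\c1ccc(F)cc1)-c1ccc(cc1Cl)Cl`.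

The step is a turn around the bond from carbon to nitrogen in a tertiary amide. The ring stays on the nitrogen end of C6-N3, while the carbonyl group and its chain occupy the carbon end. Behind structures and energies stands the neural network potential OrbMol v2. The drawing fixes the connectivity and leaves the motion open. Which ring methylene faces O4 at each end of the turn? Where do C2 and C7 lie at the top? Does C6-N3 stretch on the way up, and does N3 fold? Do C6-O4 and C6-C5 respond? Does the chain follow the carbonyl or stay behind? What does the crossing cost, and how do the end forms compare?

The ends of the motion come first. The side of O4 is held by C7 in the form it leaves and by C2 in the form it reaches. The turn itself is read from a pair of torsions about the same bond. The dihedral angle O4-C6-N3-C2 passes from about 155° through 63° at the saddle to about -10°. The torsion angle O4-C6-N3-C7 runs from about 5° in the form it leaves to -65° at the saddle and to about -170° in the form it reaches. At the saddle point C7 and C2 straddle the carbonyl plane and lean toward O4. Attention then moves to the nitrogen and its bond to the carbonyl carbon. C6-N3 passes from 1.37 Å through 1.44 Å at the saddle point to 1.36 Å. The angle sum at N3 reads about 335° at the saddle, against 354° in the form it leaves and 356° in the form it reaches. The remaining bonds at C6 complete the set of distances. C6-O4 is 1.22 Å in the form it leaves, 1.21 Å at the transition state and 1.22 Å in the form it reaches. C6-C5 moves from 1.52 Å in the form it leaves to 1.50 Å in the transition state and to 1.52 Å in the form it reaches. The group joined through C6-C5 turns as well, and the torsion N3-C6-C5-C1 passes from about 115° in the form it leaves to 178° in the transition structure and to about 180° in the form it reaches.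

OrbMol v2 imitates ωB97M-V with def2-TZVPD. The energies complete the picture. Energies are gas-phase electronic energy, counted from the starting form. The motion requires a climb of 18.4 kcal/mol to the saddle point. One initial conformer stands behind the barrier. The second minimum sits 1.0 kcal/mol above the first, with 17.4 kcal/mol for the reverse step. The path described here passes C2 and C7 by O4 along the torsions given above. Only one of the two ways over the top was followed.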